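`CC[N:5](/[CH:1]=[N:8]/C(C)(C)C)[C:9](C)=O`

The bonds to be made and broken are C9-N8, which forms, and C9-N5, which breaks, in the reaction `CC[N:5](/[CH:1]=[N:8]/C(C)(C)C)[C:9](C)=O>>CC/[N:5]=[CH:1]/[N:8](C(C)(C)C)[C:9](C)=O`.

What do the structures say about the atoms involved? C9 is the carbonyl carbon of the acetyl group, and in the reactant it stands on N5. That nitrogen also carries the ethyl group and C1, so it has three neighbours. N8 is joined to C1 by the drawn double bond and carries the tert-butyl group, so it has two. In the product the acetyl group stands on N8, which now has three neighbours, and N5 is left with two. The double bond changes place as well: N5-C1 rises to a double bond and C1-N8 drops to a single bond. The ethyl group stays on N5, the tert-butyl group stays on N8, and C1 keeps its hydrogen.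

As drawn, from left to right, this step is a 1,3-shift of an acyl group between the two nitrogens of an amidine.

Where does the geometry come from? The saddle point and the minima on both sides were optimised at B3LYP-D3(BJ)/def2-SVP in the gas phase. Every other level named here is a single point on those three structures. Three questions remain open. How high is the barrier at each level? What reaction energy does each level give? How far does each barrier stand from the value at the geometry's own level?

We begin with the geometry's own level. Energies are given in electronic energy at B3LYP-D3(BJ)/def2-SVP in the gas phase and a barrier is counted from the minimum at the reactant end of the path, unless something else is named. For this step the calculation finds a barrier of 36.6 kcal/mol in electronic energy above the minimum at the reactant end of the path at B3LYP-D3(BJ)/def2-SVP in the gas phase.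

What do the single points give for the barrier? The first of them yields a barrier of 39.0 kcal/mol in electronic energy above the minimum at the reactant end of the path at M06-2X/def2-TZVP//B3LYP-D3(BJ)/def2-SVP in the gas phase. Next comes a barrier of 35.0 kcal/mol in electronic energy above the minimum at the reactant end of the path at PBE0-D3(BJ)/def2-SVP//B3LYP-D3(BJ)/def2-SVP in the gas phase. The third single point yields a barrier of 35.7 kcal/mol in electronic energy above the minimum at the reactant end of the path at ωB97X-D/6-311+G(d,p)//B3LYP-D3(BJ)/def2-SVP in the gas phase.

Now the two ends of the path, with the acetyl group on N5 at one end and on N8 at the other. The geometry's own level gives a reaction energy that comes to 6.8 kcal/mol in electronic energy between the minima at the two ends of the path at B3LYP-D3(BJ)/def2-SVP in the gas phase. The first single point gives a reaction energy that comes to 6.4 kcal/mol in electronic energy between the minima at the two ends of the path at M06-2X/def2-TZVP//B3LYP-D3(BJ)/def2-SVP in the gas phase. The second yields a reaction energy that comes to 7.0 kcal/mol in electronic energy between the minima at the two ends of the path at PBE0-D3(BJ)/def2-SVP//B3LYP-D3(BJ)/def2-SVP in the gas phase. The third yields a reaction energy that comes to 6.6 kcal/mol in electronic energy between the minima at the two ends of the path at ωB97X-D/6-311+G(d,p)//B3LYP-D3(BJ)/def2-SVP in the gas phase.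

How far does each barrier stand from the value at the geometry's own level? In electronic energy in the gas phase, the change from B3LYP-D3(BJ)/def2-SVP to M06-2X/def2-TZVP//B3LYP-D3(BJ)/def2-SVP raises the barrier, counted from the minimum at the reactant end of the path, by 2.4 kcal/mol. For the second single point, in electronic energy in the gas phase, the change from B3LYP-D3(BJ)/def2-SVP to PBE0-D3(BJ)/def2-SVP//B3LYP-D3(BJ)/def2-SVP lowers the barrier, counted from the minimum at the reactant end of the path, by 1.6 kcal/mol. For the third, in electronic energy in the gas phase, the change from B3LYP-D3(BJ)/def2-SVP to ωB97X-D/6-311+G(d,p)//B3LYP-D3(BJ)/def2-SVP moves the barrier, counted from the minimum at the reactant end of the path, by 0.9 kcal/mol: the two values count as about the same.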